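Four rival paths leave the same starting structure, `N#Cc1cccc([C@@H:9]([O:7][CH:4]=[CH2:3])[CH:5]=[CH2:2])c1`. Reading it from the aryl ring, which carries a cyano group, one comes to C9, a carbon bonded to that ring, to O7 and to C5. C5 is doubly bonded to the methylene end C2, and O7 is bonded in turn to C4, which is doubly bonded to the methylene end C3. The atoms C2, C5, C9, O7, C4 and C3 thus make a chain of six, with C2 and C3 at its two ends. A new bond between those ends closes the chain, and the bond in its middle opens.

The reaction is written `N#Cc1cccc([C@@H:9]([O:7][CH:4]=[CH2:3])[CH:5]=[CH2:2])c1>>N#Cc1cccc(/[CH:9]=[CH:5]\[CH2:2][CH2:3][CH:4]=[O:7])c1`. All four paths share one list of changes: C3-C2 forms, O7-C9 breaks, C4-O7 rises to a double bond, C9-C5 rises to a double bond, C3-C4 drops to a single bond and C5-C2 drops to a single bond. What differs is the name of each path. The reacting atoms form a ring of six atoms at the transition state, and that ring is a boat on two paths and a chair on the other two. The alkene between C9 and C5 is Z on two paths, in `N#Cc1cccc(/C=C\CCC=O)c1`, and E on the other two, in `N#Cc1cccc(/C=C/CCC=O)c1`. That gives the boat Z-alkene, boat E-alkene, chair Z-alkene and chair E-alkene paths.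

Where does each transition state lie along its path? For the progress of the bonds, the bond orders are of Wiberg's kind, in the IAO basis, at B3LYP-D3(BJ)/def2-SVP. How far have C3-C2 and O7-C9 come on each path, and which of the two has moved further? How high is each barrier, and which quantities go with it?

The boat rings come first. In the calculation, on average the two forming and breaking bonds stand at 43% of their change in bond order at the transition state of the boat Z-alkene path, and the optimised structure has a synchronicity of 0.59 at the transition state of the boat Z-alkene path. Between the forming and the breaking bond, O7-C9 is further along than C3-C2 at the transition state of the boat Z-alkene path. Next stands the other boat: on average the two forming and breaking bonds stand at 41% of their change in bond order at the transition state of the boat E-alkene path, beside a synchronicity of 0.51 at the transition state of the boat E-alkene path. For its two bonds, at the transition state of the boat E-alkene path, O7-C9 is further along than C3-C2.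

The chair rings come next. On average the two forming and breaking bonds stand at 42% of their change in bond order at the transition state of the chair Z-alkene path, and the optimised structure has a synchronicity of 0.66 at the transition state of the chair Z-alkene path. For the two bonds there, at the transition state of the chair Z-alkene path, O7-C9 is further along than C3-C2. The remaining chair completes the set: on average the two forming and breaking bonds stand at 40% of their change in bond order at the transition state of the chair E-alkene path, alongside a synchronicity of 0.62 at the transition state of the chair E-alkene path. On its two bonds, at the transition state of the chair E-alkene path, C3-C2 is less advanced than O7-C9. As for the place along the path, the transition state is central in all four paths.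

How long is the forming bond at these four saddle points? In rising order of the length of C3-C2 at the transition state: the chair Z-alkene path, 2.44 Å; the chair E-alkene path, 2.49 Å, and the boat Z-alkene path, 2.50 Å, about the same; the boat E-alkene path, 2.60 Å.

The heights of the barriers come next, and what follows is electronic energy at ωB97M-V/def2-TZVP on geometries from B3LYP-D3(BJ)/def2-SVP in the gas phase wherever nothing else is named, with each barrier counted from the reactant at its lowest located minimum. In rising order of the barrier in electronic energy above the reactant at its lowest located minimum at ωB97M-V/def2-TZVP//B3LYP-D3(BJ)/def2-SVP in the gas phase: the chair E-alkene path, 30.4 kcal/mol; the chair Z-alkene path, 31.8 kcal/mol; the boat E-alkene path, 35.2 kcal/mol; the boat Z-alkene path, 36.5 kcal/mol. Across the four, the calculation finds a range of 6.1 kcal/mol between the lowest and the highest value of the barrier in electronic energy above the reactant at its lowest located minimum at ωB97M-V/def2-TZVP//B3LYP-D3(BJ)/def2-SVP in the gas phase in the series. For the boat and the chair that share the E-alkene, the barrier in electronic energy above the reactant at its lowest located minimum at ωB97M-V/def2-TZVP//B3LYP-D3(BJ)/def2-SVP in the gas phase of the chair E-alkene path lies 4.8 kcal/mol below that of the boat E-alkene path. For the two chairs, the barrier in electronic energy above the reactant at its lowest located minimum at ωB97M-V/def2-TZVP//B3LYP-D3(BJ)/def2-SVP in the gas phase of the chair Z-alkene path lies 1.4 kcal/mol above that of the chair E-alkene path. Set side by side, the chair E-alkene path is favoured over the chair Z-alkene path, of the paths computed.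

The two alkene products also stand apart in energy. In rising order of the reaction energy in electronic energy between the separate, relaxed molecules of the two sides at ωB97M-V/def2-TZVP//B3LYP-D3(BJ)/def2-SVP in the gas phase: the boat E-alkene path, -19.8 kcal/mol, and the chair E-alkene path, -19.8 kcal/mol, about the same; the boat Z-alkene path, -18.4 kcal/mol, and the chair Z-alkene path, -18.4 kcal/mol, about the same. Does the reaction energy go along with the barrier here? Among the four paths, in three of the four pairs that differ in both, the lower barrier in electronic energy above the reactant at its lowest located minimum at ωB97M-V/def2-TZVP//B3LYP-D3(BJ)/def2-SVP in the gas phase goes with the lower reaction energy between the separate, relaxed molecules of the two sides, in the other one with the higher; in two further pairs the barrier differs though the reaction energy does not. The breaking bond O7-C9 comes next. In rising order of the length of O7-C9 at the transition state: the chair E-alkene path, 1.94 Å, and the chair Z-alkene path, 1.94 Å, about the same; the boat Z-alkene path, 2.00 Å, and the boat E-alkene path, 2.01 Å, about the same. Does the O7-C9 distance at the transition state go along with the barrier? Among the four paths, in every pair that differs in both, the lower barrier in electronic energy above the reactant at its lowest located minimum at ωB97M-V/def2-TZVP//B3LYP-D3(BJ)/def2-SVP in the gas phase goes with the shorter O7-C9 distance at the transition state; in two further pairs the barrier differs though that distance does not.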